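Take the step as drawn, `CO[C:6](=[CH2:5])[CH-:4][N+:9]#[C:7]C1OCCO1>>CO[C:6]1=[CH:4][N:9]=[C:7](C2OCCO2)[CH2:5]1`, and begin with what sits on or next to the reacting atoms. C5 is a methylene end, double-bonded to C6. C6 carries a methoxy group and is joined to C4, a carbon with one hydrogen and the formal negative charge. C4 is bonded to N9, which has the formal positive charge and a triple bond to C7. C7 carries a five-membered ring with two oxygen atoms, attached through the carbon between those oxygens.

What has to happen? C7-C5 forms, and this closes a ring of five atoms: C5, C6, C4, N9 and C7. C4-C6 rises to a double bond and C6-C5 drops to a single bond. C7-N9 is drawn as a double bond in the product.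

The step drawn here, read from left to right, is a 1,5-electrocyclisation of a C-vinyl nitrile ylide.

Where was the geometry found? The saddle point and the minima on both sides were optimised at B3LYP-D3(BJ)/def2-SVP, and every other level you meet here is a single point on those structures. Two questions are open for you. How far does the barrier differ from one level to another? And what does the reaction energy come to at each? Here the level is B3LYP-D3(BJ)/def2-SVP in the gas phase, energies are told in electronic energy and a barrier is measured from the reactant at its lowest located minimum, save where something else is named.

Start with the shifts, one level after another. Set against B3LYP-D3(BJ)/def2-SVP, B3LYP-D3(BJ)/6-31G(d)//B3LYP-D3(BJ)/def2-SVP lowers the barrier, counted from the reactant at its lowest located minimum, by 1.3 kcal/mol; both barriers are in electronic energy in the gas phase. Now a different functional, in two basis sets. Set against B3LYP-D3(BJ)/def2-SVP, M06-2X/6-311+G(d,p)//B3LYP-D3(BJ)/def2-SVP moves the barrier, counted from the reactant at its lowest located minimum, by 0.9 kcal/mol: the two values count as about the same; both barriers are in electronic energy in the gas phase. Set against B3LYP-D3(BJ)/def2-SVP, M06-2X/def2-TZVP//B3LYP-D3(BJ)/def2-SVP raises the barrier, counted from the reactant at its lowest located minimum, by 1.8 kcal/mol; both barriers are in electronic energy in the gas phase. One level remains. Set against B3LYP-D3(BJ)/def2-SVP, ωB97X-D/def2-SVP//B3LYP-D3(BJ)/def2-SVP moves the barrier, counted from the reactant at its lowest located minimum, by 0.5 kcal/mol: the two values count as about the same; both barriers are in electronic energy in the gas phase.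

So what are the barriers themselves? You get them in the same order of levels, with the geometry's own level in front. Keeping the structures of the saddle point and of the minima on both sides as B3LYP-D3(BJ)/def2-SVP gave them, the barrier in electronic energy above the reactant at its lowest located minimum in the gas phase is 14.3 kcal/mol at B3LYP-D3(BJ)/def2-SVP, 13.0 kcal/mol at B3LYP-D3(BJ)/6-31G(d), 15.2 kcal/mol at M06-2X/6-311+G(d,p), 16.1 kcal/mol at M06-2X/def2-TZVP and 14.8 kcal/mol at ωB97X-D/def2-SVP.

Now the second question, the energy between the two ends of the step. The step comes out with a reaction energy of -41.1 kcal/mol at B3LYP-D3(BJ)/def2-SVP in the gas phase, in electronic energy, between the reactant and the product, each at its lowest located minimum. Next comes a reaction energy of -43.0 kcal/mol at B3LYP-D3(BJ)/6-31G(d)//B3LYP-D3(BJ)/def2-SVP in the gas phase, in electronic energy, between the reactant and the product, each at its lowest located minimum. Then you read a reaction energy of -46.3 kcal/mol at M06-2X/6-311+G(d,p)//B3LYP-D3(BJ)/def2-SVP in the gas phase, in electronic energy, between the reactant and the product, each at its lowest located minimum. After that stands a reaction energy of -45.0 kcal/mol at M06-2X/def2-TZVP//B3LYP-D3(BJ)/def2-SVP in the gas phase, in electronic energy, between the reactant and the product, each at its lowest located minimum. And you finish on a reaction energy of -48.6 kcal/mol at ωB97X-D/def2-SVP//B3LYP-D3(BJ)/def2-SVP in the gas phase, in electronic energy, between the reactant and the product, each at its lowest located minimum.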